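The one bond to be made in `C[C:1](/[CH:8]=[C:6](/OC(F)(F)F)[CH:3]=[CH2:7])=[C:2]=O>>C[C:1]1=[CH:8][C:6](OC(F)(F)F)=[CH:3][CH2:7][C:2]1=O` is C2-C7, and the drawing marks none as broken outright. Around it the drawn bonds are rewritten: C2-C1 drops to a single bond, C8-C6 drops to a single bond and C3-C7 drops to a single bond, while C1-C8 rises to a double bond and C6-C3 rises to a double bond. The step drawn here, read from left to right, is a six-electron ring closure of a dienylketene to a cyclohexa-2,4-dienone.

On the left side of the drawing, C2 is the ketene carbon, doubly bonded to its oxygen and to C1, and C1 also carries a methyl group. From C1 a chain runs through C8, C6 and C3 to C7, the methylene end, and C6 bears the trifluoromethoxy group. On the right side C2 keeps its oxygen as a ketone carbonyl, C7 has become a ring methylene, and the trifluoromethoxy group stays on C6. The product holds a six-membered ring. In that ring C2 stands between C1 and C7, and C6 stands between C8 and C3. Both sides hold the same atoms. C8 and C3 each carry one hydrogen on both sides of the arrow and C7 carries two, so no hydrogen moves.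

The drawings leave open three matters: the place of the transition state on the path, its height, and the progress of the bond change there. Two conventions apply from here on. The level is B3LYP-D3(BJ)/def2-SVP in the gas phase and the energies are given in electronic energy, unless something else is named; a barrier is counted from the minimum at the reactant end of the path. By bond order is meant the Wiberg bond order in the IAO basis, by charge the IAO charge.

The bond to watch is C2-C7, between the ketene carbon and the methylene end. 5% into the stretch of the path in which the bonds change, the electronic energy at B3LYP-D3(BJ)/def2-SVP in the gas phase stands at 4.1 kcal/mol above the minimum at the reactant end of the path; C2-C7 is 2.60 Å long (bond order 0.07). The path has a single stage.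

Where does the transition state lie? The transition state lies at 38% of the stretch of the path in which the bonds change. How high is it? In the calculation the climb comes out as a barrier of 7.5 kcal/mol in electronic energy above the minimum at the reactant end of the path at B3LYP-D3(BJ)/def2-SVP in the gas phase, set beside a barrier of 11.0 kcal/mol in electronic energy above the minimum at the reactant end of the path at ωB97M-V/def2-TZVP//B3LYP-D3(BJ)/def2-SVP in the gas phase. How far has the bond change come at that point? Judged by how far the bond change has come at the transition state, 26% (under 40% early, over 60% late), the transition state is early; the per cent of the stretch says where it lies on the way, which is another measure. And C2-C7 itself: where on the stretch does its change reach the midpoint? C2-C7 is half changed at 54% of the stretch of the path in which the bonds change.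

C2 and C7 are the atoms to read once again. 94% into the stretch of the path in which the bonds change, the electronic energy at B3LYP-D3(BJ)/def2-SVP in the gas phase stands at 21.9 kcal/mol below the minimum at the reactant end of the path; C2-C7 is 1.67 Å long (bond order 0.90). At 94% of that stretch the path is not yet at its end: the energy there lies 11.7 kcal/mol above the minimum at the product end of the path. The step carries a -33.6 kcal/mol reaction energy in electronic energy between the minima at the two ends of the path at B3LYP-D3(BJ)/def2-SVP in the gas phase.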